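What the forecaster could see: the drawn structures, the bonds that change, the method and the medium. What it could not see: any number from the calculation.

The step, as drawn: `c1ccc(c2c1[nH]cc2)OC[C@H:7]([CH2:3]N(Cc1ccc(N(C)C)cc1)C(C)(C)C)[O:4][C:1](=[O:5])C>>[O:4]=[C:1](C)[OH:5].c1cc(CN(C(C)(C)C)/[CH:3]=[CH:7]\COc2cccc3c2cc[nH]3)ccc1N(C)C`.

Read left to right, the step is a loss of acetic acid from an acetate.

Reading the left side for my own use. C7 carries O4 of the acetate group and also an aryloxymethyl group. C3 is bonded to C7, carries H3, and is bonded to an amine nitrogen, which also bears a tert-butyl group and a dimethylaminobenzyl group. O5 is the carbonyl oxygen on C1. On the right side stand acetic acid and an alkene with C3 and C7 doubly bonded, the nitrogen sitting on C3. Between the two sides O5-H3 forms, O4-C7 and C3-H3 break, C1-O5 drops to a single bond, and C1-O4 and C7-C3 each rise to a double bond.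

Now the forecast. The forecaster reasoned that O5 would take H3 from C3 and that O4-C7 would break in the same act. The forecaster argued that nothing would assist that act in the gas phase. It judged that a secondary carbon at C7 would favour an ion-pair-like transition state with positive charge on C7, and that this would lower the barrier. It thought the aryloxymethyl group would oppose that charge and raise the barrier slightly. It argued that the nitrogen on C3 would help more, because its lone pair could donate into the developing double bond. It reasoned that this benefit would be partial, since H3 would leave as a proton and an electron-rich carbon should be a poor proton donor. The forecaster concluded that these effects would net out to one estimate for the barrier. It expected O4-C7 to be stretched at the transition state and C3-H3 to be elongated moderately.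

Now the calculation, one item at a time.

The geometries and energies come from OrbMol v2, a neural network potential. The potential approximates ωB97M-V in def2-TZVPD. A small network taught on like steps at the potential's target DFT level adjusted the electronic energies and left the geometries unchanged.

Barriers start from the starting minimum, in gas-phase electronic energy.

How high is the step? The calculation gives a barrier that comes to 47.4 kcal/mol. The barrier rests on one starting conformer.

The blind forecast of 44.0 kcal/mol for the barrier was 3.4 kcal/mol too low.

The step as drawn carries a 6.0 kcal/mol reaction energy, from one end of the path to the other, with the products together as one complex.

And where do the atoms sit? Take O5-H3 now: the optimised structures have O5-H3 of length 1.37 Å in the transition structure and an O5-H3 distance of 0.98 Å at the product end.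

Wiberg bond orders come from GFN2-xTB.

For the bonds that form and break, the saddle point shows an O5-H3 bond order of 0.31 in the transition state, an O4-C7 bond order of 0.24 and a C3-H3 bond order of 0.47. Around the acetate carbon C1 there is a C1-O5 bond order of 1.40 and a C1-O4 bond order of 1.52. Between the two carbons of the new alkene stands a C7-C3 bond order of 1.37.

Lengths of the two breaking bonds come last in these notes. For O4-C7 the optimised structures have O4-C7 of length 1.45 Å at the start of the path and an O4-C7 distance of 2.12 Å in the transition state.

The guess of 2.12 Å for O4-C7 came out right to the printed digit.

C3-H3 has C3-H3 measuring 1.09 Å at the reactant end and a C3-H3 distance of 1.29 Å at the transition state.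

The guess of 1.27 Å for C3-H3 proved 0.02 Å too short. Zero-point energy is left out of the electronic energies, and a hydrogen moves in this step.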